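`CCC[C:3]#[N+:8][S-:2].c1coc([CH:4]=[CH2:5])c1>>CCC[C:3]1=[N:8][S:2][C@@H:4](c2ccco2)[CH2:5]1`

`CCC[C:3]#[N+:8][S-:2].C1CC1[CH:4]=[CH2:5]>>CCC[C:3]1=[N:8][S:2][C@@H:4](C2CC2)[CH2:5]1`

One class holds both reactions shown: taken from left to right as drawn, either one is a 1,3-dipolar cycloaddition of a nitrile sulfide to an alkene.

Same in both reactions: the left-hand side holds the nitrile sulfide, with a propyl chain on C3, a triple bond C3-N8, a formal plus on N8 and a formal minus on S2. Beside it stands an alkene whose double bond is C4-C5, with C5 as the methylene end. The right-hand side is a single molecule built on a five-membered ring with one nitrogen and one sulfur in it. Read around, the ring runs C3, N8, S2, C4, C5 and back to C3, and the formal charges are gone. New on the right are C3-C5 and S2-C4: two bonds form. No bond breaks in either drawing. C3-N8 is drawn triple on the left and double on the right, and C5-C4 drops to a single bond. The one group changed sits on C4: a 2-furyl ring in the 2-furyl member, joined through its carbon next to the ring oxygen, and a cyclopropyl ring in the cyclopropyl member. On both sides it stands directly on an atom whose bonds change. On the left C4 is the substituted alkene carbon; on the right it is the ring carbon bonded to S2 and C5.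

Lower means more negative or less positive, and a lower member is named only where the two differ by more than 1.0 kcal/mol; neither the level nor the medium changes: each number is a reaction energy at B3LYP-D3(BJ)/def2-SVP in the gas phase; structures are not part of the comparison: reactants and products are those of B3LYP-D3(BJ)/def2-SVP, and so are the harmonic frequencies; right-hand side less left-hand side, taken between the separate, relaxed molecules of the two sides: that is either member's reaction energy; free energy is meant at 298.15 K, with each molecule as an ideal gas at 1 atm; two molecules end as one in both reactions: translation and rotation are given up for vibration, a loss of entropy that the free energy counts and the electronic energy does not. In electronic energy the 2-furyl member shows a reaction energy of -39.9 kcal/mol, the cyclopropyl member one of -43.8 kcal/mol; the difference comes to 3.9 kcal/mol, and the lower value belongs to the cyclopropyl member. In free energy, -22.7 kcal/mol is computed as the reaction energy of the 2-furyl member, -26.7 kcal/mol as that of the cyclopropyl member, so that the cyclopropyl member lies 4.0 kcal/mol lower. The cyclopropyl member's reaction energy less the 2-furyl member's equals the energy of an exchange on paper, in which the cyclopropyl member's reaction runs forwards and the 2-furyl member's backwards. As the kind of energy changes, the 2-furyl member's reaction energy shifts by +17.2 kcal/mol, the cyclopropyl member's by +17.1 kcal/mol; the difference was -3.9 kcal/mol and becomes -4.0 kcal/mol: a change of 0.1 kcal/mol. Within the class (1,131 counted pairs from 621 reactions), a pair's difference changes by a median of 0.7 kcal/mol, against 17.4 kcal/mol for a reaction energy alone, both as sizes; in eight pairs out of ten the change is 1.4 kcal/mol or less; for the 879 pairs that can be ranked in electronic energy, the ranking in free energy is the same in 802, reversed in none and too close to call in 77; this pair is part of that count. If the pair is a new one of this class, the difference in free energy can be put equal to the one in electronic energy, a rule that is off by 1.4 kcal/mol or less eight times out of ten; of the 879 ranked pairs the ranking survives in 802; for a single reaction energy the median shift is 17.4 kcal/mol, two times the difference's 0.7 kcal/mol or more; what is measured is the change of the kind of energy, not the error of the harmonic treatment. For this pair the rule is off by 0.1 kcal/mol, a miss within the 1.4 kcal/mol that covers eight pairs in ten; in electronic energy as in free energy, the lower reaction energy belongs to the cyclopropyl member.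

How often such an estimate holds was counted on some computed cases of the class; for further cases it may hold less often.

On the same geometries the more reliable ωB97M-V/def2-TZVP gives electronic reaction energies of -47.5 kcal/mol for the 2-furyl member and -50.3 kcal/mol for the cyclopropyl member.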